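The difluoromethyl member: `CCC[CH2:8][OH:6].C[C:3](C(F)F)=[O:4]>>CCC[CH:8]=[O:6].C[C@@H:3](C(F)F)[OH:4]`

The 3-furyl member: `CCC[CH2:8][OH:6].C[C:3](c1ccoc1)=[O:4]>>CCC[CH:8]=[O:6].C[C@H:3](c1ccoc1)[OH:4]`

Read from left to right, both reactions drawn here are of one class: each is an uncatalysed transfer of two hydrogens from an alcohol to a carbonyl group.

Same in both: the hydrogen source, butanol, a straight chain of four carbons with the hydroxyl group on its end carbon, C8. C8 carries O6 and the transferring hydrogen H8; O6 carries H6. Also the same: the core of the ketone, a carbonyl carbon C3 double-bonded to O4 and carrying a methyl group. The bond changes are shared too. H8 passes from C8 to C3, and H6 passes from O6 to O4: H8-C3 and H6-O4 form, H8-C8 and O6-H6 break. C8-O6 rises to a double bond, and C3-O4 drops to a single bond.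

The one changed group is the remaining substituent on C3, so it sits directly on an atom that gains a bond. In the difluoromethyl member, that group is a carbon carrying two fluorines and one hydrogen. In the 3-furyl member, it is a ring of five atoms, four carbons and one oxygen, attached through a ring carbon that is not adjacent to the ring oxygen.

Both members give butanal. Each ketone becomes a secondary alcohol, with the former H8 on C3 and the former H6 on O4.

One set of geometries, from B3LYP-D3(BJ)/def2-SVP, serves both levels; either member's barrier starts from the separated molecules; which barrier is the lower is said only for gaps over 1.0 kcal/mol; the barriers are given in electronic energy, in the gas phase.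

At B3LYP/def2-SVP, the difluoromethyl member has a barrier of 23.6 kcal/mol and the 3-furyl member one of 29.5 kcal/mol: the two lie 5.9 kcal/mol apart, and the difluoromethyl member has the lower barrier.

The difluoromethyl member's barrier stands at 17.8 kcal/mol and the 3-furyl member's at 23.3 kcal/mol at B3LYP-D3(BJ)/def2-SVP, a gap of 5.5 kcal/mol with the difluoromethyl member as the lower.

Set against B3LYP/def2-SVP, B3LYP-D3(BJ)/def2-SVP moves the difluoromethyl member's barrier by -5.8 kcal/mol and the 3-furyl member's by -6.2 kcal/mol; the gap between the two, counted as the 3-furyl member's barrier less the difluoromethyl member's, changes from +5.9 kcal/mol to +5.5 kcal/mol, by 0.4 kcal/mol.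

With 271 pairs of 267 reactions of this class counted, the median size of a barrier's move is 5.4 kcal/mol, that of a gap's move 0.6 kcal/mol; 1.1 kcal/mol or less is the move of eight gaps in ten; of the 164 pairs with a called gap at B3LYP/def2-SVP the order is the same at B3LYP-D3(BJ)/def2-SVP for 131, the other way round for none and too close to call for 33; the class's count takes in this pair too.

As for a further pair of this class, the gap at B3LYP/def2-SVP carries over to B3LYP-D3(BJ)/def2-SVP as it is, within 1.1 kcal/mol in eight cases of ten; a single barrier is another matter: its median move, 5.4 kcal/mol, is at least twice the gap's, 0.6 kcal/mol; none of these numbers says how accurate either level is.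

Here the gap moves by 0.4 kcal/mol, which is within the allowance of 1.1 kcal/mol; and the order stands: the lower barrier is the difluoromethyl member's at B3LYP/def2-SVP and at B3LYP-D3(BJ)/def2-SVP.

How often such an estimate holds was counted on some computed cases of the class; for further cases it may hold less often.

On the same geometries the more reliable ωB97M-V/def2-TZVP gives barriers of 26.5 kcal/mol for the difluoromethyl member and 31.1 kcal/mol for the 3-furyl member.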